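What sits on the reacting atoms of this step, and which bonds are new once the ring has closed?

Let us begin with the groups at those atoms, in the reaction as drawn: `Fc1ccccc1[C:1]#[N+:9][S-:3].CCO[C:2]#[CH:8]>>CCO[c:2]1[s:3][n:9][c:1](-c2ccccc2F)[cH:8]1`. The step drawn here, read from left to right, is a 1,3-dipolar cycloaddition of a nitrile sulfide to an alkyne.

On the left stands the nitrile sulfide `Fc1ccccc1[C:1]#[N+:9][S-:3]`. Its carbon C1 bears a phenyl ring, and that ring bears a fluorine on the carbon next to the one attached to C1. C1 is joined by a triple bond to N9, which has a formal positive charge, and N9 is joined to S3, which has a formal negative charge. S3 bears nothing else. Its partner is the alkyne `CCO[C:2]#[CH:8]`. Here C2 bears an ethoxy group through its oxygen, and C8, at the other end of the triple bond, bears one hydrogen.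

On the right stands one neutral molecule, `CCO[c:2]1[s:3][n:9][c:1](-c2ccccc2F)[cH:8]1`. It contains a five-membered ring made of one sulfur, one nitrogen and three carbons. Two bonds are new: C1-C8 forms between the nitrile carbon and the alkyne carbon with the hydrogen, and S3-C2 forms between the sulfur and the alkyne carbon with the ethoxy group. No bond drawn on the left is gone on the right. C1-N9 and C8-C2, each drawn triple on the left, are ring bonds on the right.

The two levels differ in how the energy is computed, not in the structures: the geometries are those of B3LYP-D3(BJ)/def2-SVP; reaction energies are differences between the separate, relaxed molecules of the two sides; the energies are electronic, in the gas phase. The reaction energy of this step is -87.1 kcal/mol at B3LYP-D3(BJ)/def2-SVP, -83.7 kcal/mol at B3LYP-D3(BJ)/def2-TZVP; the shift is +3.4 kcal/mol. Over 396 counted steps of this class, shifts run from +1.8 kcal/mol to +4.3 kcal/mol in eight cases of ten, with a median of +3.0 kcal/mol; among those counted, this step lies inside that span. On a further step of the class, its reaction energy at B3LYP-D3(BJ)/def2-SVP plus 3.0 kcal/mol stands for the one at B3LYP-D3(BJ)/def2-TZVP, with a margin of 1.3 kcal/mol, as far as that span reaches from the median; it is the shift's spread that the margin measures: how near either level comes to the true value is another matter. Worked on this step, -87.1 kcal/mol plus 3.0 kcal/mol makes -84.1 kcal/mol, where B3LYP-D3(BJ)/def2-TZVP gives -83.7 kcal/mol; the difference, 0.4 kcal/mol, is inside the margin. B3LYP-D3(BJ)/def2-TZVP puts this step's reaction energy too high: on the same geometries ωB97M-V/def2-TZVP gives -93.6 kcal/mol.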